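On seeing `N#Cc1ccc([C@@](c2cocn2)(C(F)(F)F)[OH:9])cc1C(F)(F)F.Cn1cc[n+:2]([C:7](C)=O)c1.CC(C)C(=O)[O-:6]>>C[C:7](=O)[O:9][C@](c1ccc(C#N)c(C(F)(F)F)c1)(c1cocn1)C(F)(F)F.CC(C)C(=O)[OH:6].Cn1cc[n:2]c1`, the forecaster pictured O9 attacking C7 while O6 removed H9 and C7-N2 broke. The forecaster had the structures, the bonds that change, the method and what was asked, but no number. What happens here is an acyl transfer from an acyl imidazolium ion to an alcohol, with a carboxylate taking the proton.

Which atoms are involved? O9 is the hydroxyl oxygen of the substrate. Its carbon bears a trifluoromethyl group, an oxazole ring and an aryl ring with cyano and trifluoromethyl groups. C7 is the acetyl carbon on N2 of the imidazolium ring, and O6 is an oxygen of the isobutyrate. O9-C7 and H9-O6 form; C7-N2 and O9-H9 break.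

How high should the barrier be? The forecaster assumed a tightly bound ion pair at the beginning of the step. That binding would raise the barrier. It reasoned that neutralising the charges should help the step. The forecaster expected the loss of ion-pair stabilisation to work against it. It judged these effects together and guessed one height.

What should the two bonds at O9 look like at the transition state? The forecaster reasoned that the trifluoromethyl group, the cyano-substituted ring and the oxazole would make the alcohol quite acidic. It expected that acidity to favour early proton transfer. The same groups should make O9 a poor nucleophile, and the forecaster argued that O9 would need alkoxide character before it bonded firmly. It expected H9 to be roughly shared, with O9-H9 stretched. The forecaster expected O9-C7 to be well formed but long.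

What does the calculation give? A neural network potential named OrbMol v2 provided the energies and structures. The potential imitates ωB97M-V with def2-TZVPD. Every electronic energy carries a correction from a small network taught on like steps at the potential's target DFT level. Energies are gas-phase electronic energy, measured from the reactant-side minimum; at the start of the path the molecules form a single complex. The step as a whole comes with a reaction energy of -3.3 kcal/mol from the first minimum to the last, with the products still together as one complex. The climb comes out as an activation barrier of 10.0 kcal/mol. The blind forecast of 15.0 kcal/mol for the barrier proved 5.0 kcal/mol too high. One conformer and arrangement of the partners was followed, and a lower one is not ruled out.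

The transition state comes next. The bond orders are Wiberg values, by GFN2-xTB. For the new carbon-oxygen bond, the optimised structure has an O9-C7 length of 1.75 Å at the transition state. The guess of 1.80 Å for O9-C7 lay 0.05 Å too long. For comparison there is O9-C7 measuring 1.39 Å at the path's end. Alongside stands a bond order of 0.50 for O9-C7 at the transition state.

Next comes the bond to the ring nitrogen. The calculation places C7-N2 measuring 1.45 Å at the start of the path and C7-N2 measuring 1.56 Å in the transition structure. At the transition state this bond carries a bond order of 0.76 for C7-N2.

Then the proton. The side of O6 shows an H9-O6 distance of 1.00 Å in the transition state, with a bond order of 0.76 for H9-O6. The hydroxyl side carries a bond order of 0.08 for O9-H9. Its distances are O9-H9 measuring 1.03 Å at the reactant end of the path and O9-H9 measuring 1.65 Å at the saddle point. The guess of 1.30 Å for O9-H9 was 0.35 Å too short. Zero-point energy is missing from the electronic energies, and a hydrogen moves in this step. The path ends with the imidazole off the carbon, and a shallow adduct in between cannot be ruled out at the reference level.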